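Trust only what is drawn. At the reactant end of the path stands `CC(=O)OC[C:3]1([S@:5](C)=[O:1])CC[CH2:2]1`, a four-membered carbon ring. C3, one ring atom, carries two groups: a side chain with an ester group, and a sulfur S5 that bears a methyl group and the oxygen O1. Next to C3 in the ring sits C2. C2 carries two hydrogens, and the one named H2 is the one that moves.

The step as drawn is `CC(=O)OC[C:3]1([S@:5](C)=[O:1])CC[CH2:2]1>>CC(=O)OC[C:3]1=[CH:2]CC1.C[S:5][OH:1]`. As drawn, from left to right, this step is a sulfoxide syn elimination. Compare the two sides atom by atom. H2-C2 breaks and C3-S5 breaks, H2-O1 forms, C2-C3 rises to a double bond, and S5-O1 drops to a single bond. Two molecules stand on the right: the ring `CC(=O)OC[C:3]1=[CH:2]CC1`, which keeps its four atoms, and `C[S:5][OH:1]`, in which S5 and O1 have stayed joined and O1 holds the former H2. O1 and H2 start on different atoms, S5 and C2, so the hydrogen must cross from one to the other.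

The drawing stops short of any cost. Every number must declare what it stands for. Here the level is B3LYP-D3(BJ)/def2-SVP in the gas phase, energies are told in electronic energy and a barrier is measured from the minimum at the reactant end of the path, save where something else is named. Bond orders are Wiberg bond orders in the IAO basis.

Take H2 and O1. How far apart are they near the start of the stretch in which the bonds change, and how long is C3-S5 there? 2% into the stretch of the path in which the bonds change, the electronic energy at B3LYP-D3(BJ)/def2-SVP in the gas phase stands at 4.8 kcal/mol above the minimum at the reactant end of the path; H2-O1 is 2.05 Å long (bond order 0.04), H2-C2 is 1.10 Å long (0.90), C3-S5 is 2.02 Å long (0.74).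

The path runs in one stage. Where, then, does the transition state for carrying H2 from C2 to O1 lie? The transition state comes at 52% of the stretch of the path in which the bonds change. How far have C3-S5, H2-C2 and H2-O1 come at that point? Judged by how far the bond changes have come at the transition state, 54% on average (under 40% early, over 60% late), the transition state is central; the per cent of the stretch says where it lies on the way, which is another measure. And what does it cost to take H2 off C2 and S5 off C3? The answer in the calculation is a 24.7 kcal/mol barrier in electronic energy above the minimum at the reactant end of the path at B3LYP-D3(BJ)/def2-SVP in the gas phase. For the same H2 transfer, a second opinion gives a 36.9 kcal/mol barrier in electronic energy above the minimum at the reactant end of the path at ωB97M-V/def2-TZVP//B3LYP-D3(BJ)/def2-SVP in the gas phase.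

The doubt now moves to O1 and S5. Beyond the transition state, does H2 really sit on O1, and is anything left of C3-S5? 75% into the stretch of the path in which the bonds change, the electronic energy at B3LYP-D3(BJ)/def2-SVP in the gas phase stands at 16.5 kcal/mol above the minimum at the reactant end of the path; H2-O1 is 1.00 Å long (bond order 0.75), H2-C2 is 1.76 Å long (0.11), C3-S5 is 2.61 Å long (0.14).

From the point at 75% of that stretch the energy has 10.4 kcal/mol yet to fall to the minimum at the product end of the path. The calculation gives a reaction energy of 6.1 kcal/mol in electronic energy between the minima at the two ends of the path at B3LYP-D3(BJ)/def2-SVP in the gas phase. A basis as small as def2-SVP describes oxidised sulfur poorly. With the geometries unchanged, a better level, ωB97M-V/def2-TZVP, gives this step a reaction energy of +15.3 kcal/mol.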